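Problem. Take the reaction `N[C:8](=O)[OH:2].C/[N:1]=[CH:6]/C>>C[N:1]([OH:2])[CH:6](C)[C:8](N)=O`. How high is the barrier of this step, and where along the change of the bonds does its transition state lie? On the convention of the answer: what follows is electronic energy at ωB97M-V/def2-TZVP on geometries from B3LYP-D3(BJ)/def2-SVP in the gas phase wherever nothing else is named, with each barrier counted from the separated molecules.

Solution. Which molecule brings which atoms? Partner A is `N[C:8](=O)[OH:2]`, which bears O2 and C8, and partner B is `C/[CH:6]=[N:1]/C`, which bears N1 and C6.

Which bonds have to change? As drawn, C6-C8 forms and N1-O2 forms, while C8-O2 breaks. The hydroxyl group leaves the carbonyl carbon and ends on the imine nitrogen. The reacting atoms form a ring of four atoms at the transition state.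

What would one expect from the structures alone? The forecaster reasoned that the orbitals of the forming and breaking bonds could not all overlap well within so small a ring. It reasoned that a strong carbon-oxygen bond would be traded for a weak nitrogen-oxygen bond, so that the driving force should be poor. The forecaster thought that the amino group would make the carbonyl carbon a weaker partner for the attack on the imine carbon. For the geometry, the forecaster pictured an oxygen caught between its two centres, with the breaking bond expected to be much stretched and the forming bond expected to be still long.

How high is the barrier? For this step the calculation finds a 92.8 kcal/mol barrier in electronic energy above the separated molecules at ωB97M-V/def2-TZVP//B3LYP-D3(BJ)/def2-SVP in the gas phase. The blind forecast of 52.0 kcal/mol for the barrier in electronic energy above the separated molecules at ωB97M-V/def2-TZVP//B3LYP-D3(BJ)/def2-SVP in the gas phase was 40.8 kcal/mol too low.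

Where does this cost arise? At the level of the geometry, the 57.1 kcal/mol of electronic energy to distort partner A, the 20.8 kcal/mol of electronic energy to distort partner B and the electronic interaction energy of 7.8 kcal/mol between them add up to the barrier of 85.7 kcal/mol in electronic energy above the separated molecules at B3LYP-D3(BJ)/def2-SVP in the gas phase.

How long are the reacting bonds at the saddle point? The optimised structure has 1.81 Å for C6-C8 and 1.96 Å for N1-O2 and 1.71 Å for C8-O2 at the transition state. For the new bond to nitrogen, the forecast of 1.98 Å for N1-O2 was 0.02 Å too long, which counts as a hit. The forecast of 1.92 Å for C8-O2 was 0.21 Å too long.

How far have the bonds changed? As to the scales used, bond orders are Wiberg bond orders in the IAO basis and charges are IAO charges, at B3LYP-D3(BJ)/def2-SVP. By that count, on average the three forming and breaking bonds stand at 50% of their change in bond order at the transition state. In the computed path along the path the bonds change in one stage, and the saddle point is central.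

In short: a barrier of 92.8 kcal/mol in electronic energy above the separated molecules at ωB97M-V/def2-TZVP//B3LYP-D3(BJ)/def2-SVP in the gas phase; a central transition state.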